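Drawn as `CO[Si](OC)(OC)[C:7](/[CH:1]=[CH:8]\[CH:4]=[CH2:9])=[O:5]>>CO[Si](OC)(OC)[C:7]1=[CH:1][CH:8]=[CH:4][CH2:9][O:5]1`, the step has a carbonyl oxygen, O5, at one end of its chain and a methylene end, C9, at the other. The carbonyl carbon C7 bears a trimethoxysilyl group, with three methoxy groups on the silicon, and C1 beside it carries one hydrogen, as do C8 and C4.

As drawn, from left to right, this step is a 6 pi electrocyclic ring closure.

What is the molecule on the left? It is an open chain. The carbonyl carbon C7 is joined to C1, and two carbon-carbon double bonds, C8-C1 and C9-C4, are linked through the single bond C4-C8. The double bond C8-C1 is drawn with C7 and C4 on the same side.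

What is the molecule on the right? It is a six-membered ring of one oxygen atom and five carbon atoms.

Which bond is new? C9-O5 forms, and this bond closes the ring, which runs C7, C1, C8, C4, C9, O5.

Which bonds are gone? No link between two atoms is lost as drawn; three double bonds are. C9-C4 drops to a single bond, C8-C1 drops to a single bond, and C7-O5 drops to a single bond.

Where do the new double bonds stand? C4-C8 rises to a double bond, and C1-C7 rises to a double bond, which places the silyl-bearing C7 on a ring double bond and leaves C9 as a methylene on O5.

The geometries come from B3LYP-D3(BJ)/def2-SVP and stay the same at both levels; the energies are electronic, in the gas phase; a reaction energy is the difference between the reactant and the product, each at its lowest located minimum.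

This step's reaction energy reads -5.3 kcal/mol at B3LYP-D3(BJ)/def2-SVP and -3.5 kcal/mol at B3LYP-D3(BJ)/def2-TZVP; the shift is +1.8 kcal/mol.

Among the 178 steps counted for this class, the shift has its median at +2.9 kcal/mol; +2.0 kcal/mol to +3.5 kcal/mol holds eight of ten; this step is among those counted and lies under that span.

On a further step of the class, the class's rule gives its reaction energy at B3LYP-D3(BJ)/def2-TZVP as the one at B3LYP-D3(BJ)/def2-SVP plus 2.9 kcal/mol; the margin is 0.9 kcal/mol (how far the span above reaches from its median); the margin tells how well the one level can stand in for the other in this class, not how accurate either is.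

For this step the rule yields -5.3 kcal/mol plus 2.9 kcal/mol, that is -2.4 kcal/mol, where B3LYP-D3(BJ)/def2-TZVP gives -3.5 kcal/mol; the difference, 1.1 kcal/mol, is outside the margin.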